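On seeing the two structures, the forecaster thought of a formyl group walking across a three-carbon unit. Let us put that on the board before we look at anything computed. We start from `C=[C:7]([CH:5]=O)/[C:2](N)=[CH:4]\C` and we end at `C=[C:7]=[C:2](N)[C@@H:4](C)[CH:5]=O`. The formyl carbon C5 sits on C7 in the reactant and on C4 in the product. So C7-C5 breaks and C5-C4 forms, and C2, which carries the amino group, lies between the two termini. The reacting atoms C5, C7, C2 and C4 close a ring of four atoms at the transition state.

Now the reasoning from the structures alone. The forecaster pictured C5 partly bonded to both ends of the three-carbon unit during the passage. It reasoned that the carbonyl group could take up electron density on the way, and that the three-carbon unit would then become somewhat cation-like. The amino group on C2 was expected to steady that positive character, so the forecaster expected it to bring the barrier down. The forecaster judged that the step should cost energy overall, since a conjugated reactant would be traded for an allene and an isolated aldehyde. From that the forecaster inferred a late transition state, and it expected the forming bond to be the shorter of the two partial bonds. The forecaster assumed that an acyl shift of this kind would still demand considerable energy even with the help of the amino group.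

We turn to the optimised saddle point, and we begin with geometry. It carries a single imaginary frequency of 637i cm-1. Within that mode, C5-C4 makes up 48% of the stretching of the two forming and breaking bonds in the imaginary mode, and C7-C5 makes up 52% of the stretching of the two forming and breaking bonds in the imaginary mode. We take the forming bond next, which ends as C5-C4 measuring 1.52 Å at the product end of the path. At the top of the path we find C5-C4 measuring 1.75 Å at the transition state. The forecast of 2.05 Å for C5-C4 is 0.30 Å longer than the calculated value. The breaking bond sets out as C7-C5 measuring 1.50 Å at the reactant end of the path. The saddle point has C7-C5 measuring 1.74 Å at the transition state. For this second distance, the forecast of 2.20 Å for C7-C5 is 0.46 Å longer than the calculated value.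

How far has each bond come in electronic terms? A word on definitions: by bond order is meant the Wiberg bond order in the IAO basis, by charge the IAO charge, at B3LYP-D3(BJ)/def2-SVP. The analysis shows C5-C4 with a bond order of 0.69 at the transition state and C7-C5 with a bond order of 0.67. Translated into progress, C5-C4 has covered 71% of the way to its product bond order, whereas C7-C5 has covered 35% of the way to its product bond order. Averaging over both, the two forming and breaking bonds have made 53% of their change in bond order on average. On where the saddle point lies along the path, the blind forecast that the transition state would be late does not hold: the transition state is central.

What is left is the energy, and we fix our convention here: what follows is electronic energy at ωB97M-V/def2-TZVP on geometries from B3LYP-D3(BJ)/def2-SVP in the gas phase wherever nothing else is named, with each barrier counted from the minimum at the reactant end of the path. Between the two ends the calculation finds a reaction energy of 14.5 kcal/mol in electronic energy between the minima at the two ends of the path at ωB97M-V/def2-TZVP//B3LYP-D3(BJ)/def2-SVP in the gas phase. For the climb we look at two other functionals on the way. One of them returns a barrier of 55.6 kcal/mol in electronic energy above the minimum at the reactant end of the path at B3LYP-D3(BJ)/def2-SVP in the gas phase. Another yields a barrier of 57.5 kcal/mol in electronic energy above the minimum at the reactant end of the path at M06-2X/def2-TZVP//B3LYP-D3(BJ)/def2-SVP in the gas phase. Our reference treatment comes to a barrier of 56.9 kcal/mol in electronic energy above the minimum at the reactant end of the path at ωB97M-V/def2-TZVP//B3LYP-D3(BJ)/def2-SVP in the gas phase. As to the height, the blind forecast of 36.0 kcal/mol for the barrier in electronic energy above the minimum at the reactant end of the path at ωB97M-V/def2-TZVP//B3LYP-D3(BJ)/def2-SVP in the gas phase lies 20.9 kcal/mol under the calculated value.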